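`O=[c:7]1[o:8][c:9](-c2ccc(Br)s2)[n:3][s:4]1`

A thiophene ring carrying bromine sits on C9, and a carbonyl oxygen sits on C7. The step as drawn is `O=[c:7]1[o:8][c:9](-c2ccc(Br)s2)[n:3][s:4]1>>O=[C:7]=[O:8].Brc1ccc([C:9]#[N+:3][S-:4])s1`. As drawn, from left to right, this step is a loss of carbon dioxide from a 1,3,4-oxathiazol-2-one to a nitrile sulfide.

What does the reactant look like? The reactant `O=[c:7]1[o:8][c:9](-c2ccc(Br)s2)[n:3][s:4]1` is built on a five-membered ring of two carbons, one oxygen, one nitrogen and one sulfur. In that ring, C7 is bonded to O8 and S4, C9 is bonded to O8 and N3, and N3 is bonded to S4. On the thiophene ring, bromine and C9 stand on the two carbons flanking its sulfur.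

What stands on the product side? One product is carbon dioxide, `O=[C:7]=[O:8]`, which holds C7, O8 and the carbonyl oxygen. The other is the nitrile sulfide `[S-:4][N+:3]#[C:9]c1ccc(Br)s1`, a neutral molecule with a formal positive charge on N3 and a formal negative charge on S4. Its chain runs from the bromothiophene ring through C9 and N3 to S4, which is terminal.

Which bonds change? Two bonds break, C9-O8 and S4-C7, and no bond joins atoms that were apart in the reactant. C9-N3 is drawn as a triple bond in the nitrile sulfide. C7-O8 rises to a double bond.

Reaction energies are differences between the separate, relaxed molecules of the two sides; electronic energies in the gas phase are used throughout; both levels are run on one set of geometries, from B3LYP-D3(BJ)/def2-SVP. At B3LYP/def2-SVP this step's reaction energy is 8.7 kcal/mol; at B3LYP-D3(BJ)/def2-SVP it is 13.5 kcal/mol: a shift of +4.8 kcal/mol. Over 261 counted steps of this class, the same change of level shifts the reaction energy by +4.8 kcal/mol in the median, by +4.5 kcal/mol to +5.3 kcal/mol in eight of ten; among those counted, this step lies inside that span. For a further step in this class, add 4.8 kcal/mol to its reaction energy at B3LYP/def2-SVP to estimate the one at B3LYP-D3(BJ)/def2-SVP, with a margin of 0.5 kcal/mol, as far as that span reaches from the median; that margin is on the change of level alone. Worked on this step, 8.7 kcal/mol plus 4.8 kcal/mol makes 13.5 kcal/mol: the value at B3LYP-D3(BJ)/def2-SVP, to the tenth. With the geometries unchanged, a better level, ωB97M-V/def2-TZVP, gives this step a reaction energy of +22.5 kcal/mol.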